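Take the ring of five reacting atoms in `C1CC1[N+:5](=[CH2:6])[O-:7].CC[C:1](C)=[CH2:2]>>CC[C@@:1]1(C)[CH2:6][N:5](C2CC2)[O:7][CH2:2]1` and trace each atom in turn. As drawn, from left to right, this step is a 1,3-dipolar cycloaddition of a nitrone to an alkene.

The dipole is `[CH2:6]=[N+:5]([O-:7])C1CC1`. Its C6 is a methylene end, joined by a double bond to N5; N5 carries the positive charge and a cyclopropyl group, and O7, bound to N5, carries the negative charge. The alkene is `[CH2:2]=[C:1](C)CC`. Its C2 is the methylene end, and C1 bears a methyl group and an ethyl group. In the ring, C6, N5 and O7 come from one partner, C1 and C2 from the other. Now check the claim against the drawn product, `CC[C@:1]1(C)[CH2:2][O:7][N:5](C2CC2)[CH2:6]1`. Walk round its ring and the atoms run C1, C6, N5, O7, C2, and close on C1 again.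

Two bonds form, C6-C1 and O7-C2. C6-N5 drops to a single bond, and C1-C2 drops to a single bond. The transition state on this path is exo, with the methyl group as the reference group. All of this comes from the drawing, and a drawing holds no distance and no energy. Those have to come from the calculation, and the terms of its numbers deserve stating plainly. Here the level is B3LYP-D3(BJ)/def2-SVP in the gas phase, energies are told in electronic energy and a barrier is measured from the complex of the two partners, save where something else is named. Also, by bond order is meant the Wiberg bond order in the IAO basis.

Now the atoms themselves, taken one pair at a time. What separates C6 from C1, and O7 from C2, at a point on the way up? 25% of the way along the stretch of the path in which the bonds change, the electronic energy at B3LYP-D3(BJ)/def2-SVP in the gas phase lies 13.1 kcal/mol above the complex of the two partners; C6-C1 measures 2.43 Å (bond order 0.14), O7-C2 measures 2.36 Å (0.14).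

Where does the transition state lie? The transition state is reached at 51% of the stretch of the path in which the bonds change.

A place on the stretch is one measure, and a sceptic asks for the other as well. How far have the two forming bonds come by bond order at that point? The two forming bonds have made 42% of their change in bond order at the transition state, on average: by that measure (under 40% early, over 60% late) it is central; where it lies on the way, in per cent of the stretch, is another measure.

And what separates C6 from C1, and O7 from C2, at the transition state itself? 51% of the way along the stretch of the path in which the bonds change, the electronic energy at B3LYP-D3(BJ)/def2-SVP in the gas phase lies 18.6 kcal/mol above the complex of the two partners; C6-C1 measures 2.11 Å (bond order 0.43), O7-C2 measures 2.12 Å (0.37).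

At 51% of that stretch the path is not yet at its end: the energy there lies 35.4 kcal/mol above the minimum at the product end of the path. The calculation gives a reaction energy of -16.8 kcal/mol at B3LYP-D3(BJ)/def2-SVP in the gas phase, in electronic energy, between the minima at the two ends of the path.

How high is the barrier, and what does a second level of theory report for the same structures? The path's own figure is an 18.6 kcal/mol barrier at B3LYP-D3(BJ)/def2-SVP in the gas phase, in electronic energy, above the complex of the two partners, and beside it stands a 21.4 kcal/mol barrier at ωB97M-V/def2-TZVP//B3LYP-D3(BJ)/def2-SVP in the gas phase, in electronic energy, above the complex of the two partners.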